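In `COC(OC)[C@@H:8]1[CH:6]=[CH:2][C:1]1=O>>COC(OC)/[CH:8]=[CH:6]/[CH:2]=[C:1]=O`, C1-C8 is the bond that has to be broken, and no pair of atoms that stood apart has to be joined. The reactant is a four-membered ring ketone: C1, C2, C6 and C8 make up the ring, and C1 carries the carbonyl oxygen. C2 and C6 are joined by the ring's carbon-carbon double bond and bear one hydrogen each. C8 is a stereocentre that lies between C1 and C6; it bears one hydrogen and a dimethoxymethyl group, a carbon with two methoxy groups and one hydrogen of its own. That group is the one substituent on the ring, and it stands directly on an end of the bond that breaks. In the same step, C1-C2 rises to a double bond, C6-C8 rises to a double bond, drawn in the (E) form, and C2-C6 drops to a single bond. The product is an open chain in which C1 is the central carbon of a ketene, doubly bonded to its oxygen and to C2, and C8 is a doubly bonded chain end.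

We have computed 33 reactions of this reaction's class ourselves and counted them into a card (the numbers of one class's reactions, counted together); as drawn, each of them is an electrocyclic ring opening of a cyclobutenone to a vinylketene; they all start from a cyclobutenone with one group or two groups at position 4 and a substituted alkyl group at position 2, 3 or 4; where a reaction has more than one path, the card counts the one that forms the new stereogenic double bond in the (E) form. The level is ωB97M-V/def2-TZVP//B3LYP-D3(BJ)/def2-SVP in the gas phase, the energies are electronic, and a barrier counts from the minimum at the reactant end of the path. With 28.2 kcal/mol as their median, eight of ten of the card's barriers fall between 26.1 kcal/mol and 30.9 kcal/mol. The card checks itself: one member is left out and estimated by the median of the rest, and so each in turn; the mean miss is 1.8 kcal/mol, and for 67% of the members the estimate comes within two kcal/mol. The card's estimate for this reaction, made without it, comes to 28.3 kcal/mol. Computed for this reaction itself, the barrier is 26.3 kcal/mol. This barrier lies inside the span in which eight of ten of the card's barriers lie. By 2.0 kcal/mol the estimate is too high: a miss about as large as the card's mean error, 1.8 kcal/mol. At the saddle point, for C1-C8 the card's middle eight tenths run from 2.08 Å to 2.17 Å, the card's estimate is 2.13 Å, the calculated length 2.11 Å.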